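Question: for the addition of `CC#[N+][O-]` to `O=C1CCC=C1Br`, how does the computed barrier depend on the level at which the energy is evaluated?

Start with the drawn structures, `C[C:4]#[N+:3][O-:6].O=C1CC[CH:9]=[C:8]1Br>>C[C:4]1=[N:3][O:6][C@@H:9]2CCC(=O)[C@:8]12Br`. In `C[C:4]#[N+:3][O-:6]` the carbon C4 carries a methyl group and is triply bonded to N3, which bears a formal positive charge; N3 is singly bonded to O6, which bears the formal negative charge. In `O=C1CC[CH:9]=[C:8]1Br` the double bond C8-C9 lies inside a five-membered carbon ring. C8 carries the bromine atom and is the direct neighbour of the carbonyl carbon. C9 carries one hydrogen atom and is joined to a methylene group of the ring.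

The product `C[C:4]1=[N:3][O:6][C@@H:9]2CCC(=O)[C@:8]12Br` tells which bonds must change. C4-C8 forms and O6-C9 forms, two new bonds that link the ends of one molecule to the two alkene carbons. C4-N3 drops to a double bond, and C8-C9 drops to a single bond. C8 ends up bonded to four non-hydrogen atoms, among them the bromine atom and C4, and both C8 and C9 are stereocentres in the bicyclic product. At the saddle point the reacting atoms C4, N3, O6, C9 and C8 form a ring of five atoms.

The saddle point and the minima on both sides were optimised at B3LYP-D3(BJ)/def2-SVP in the gas phase; every other level is a single point on those geometries. The open questions are these. How high is the barrier at the geometry's own level? What do the other levels give for the same saddle point? Which way, and by how much, does each one shift the number?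

On conventions, energies are given in electronic energy at B3LYP-D3(BJ)/def2-SVP in the gas phase, unless something else is named, and a barrier is counted from the separated molecules.

For the barriers, with the saddle point and the minima on both sides kept as optimised at B3LYP-D3(BJ)/def2-SVP, the barrier in electronic energy above the separated molecules in the gas phase comes to 5.9 kcal/mol at B3LYP-D3(BJ)/def2-SVP, 4.8 kcal/mol at B3LYP-D3(BJ)/6-31G(d), 9.5 kcal/mol at B3LYP-D3(BJ)/def2-TZVP and 9.8 kcal/mol at ωB97X-D/def2-SVP.

The reaction energies come next, in the same order of levels. For the geometry's own level the calculation yields a reaction energy in electronic energy between the separate, relaxed molecules of the two sides at B3LYP-D3(BJ)/def2-SVP in the gas phase that comes to -39.8 kcal/mol. The next level has a reaction energy in electronic energy between the separate, relaxed molecules of the two sides at B3LYP-D3(BJ)/6-31G(d)//B3LYP-D3(BJ)/def2-SVP in the gas phase that comes to -42.9 kcal/mol. The third level leads to a reaction energy in electronic energy between the separate, relaxed molecules of the two sides at B3LYP-D3(BJ)/def2-TZVP//B3LYP-D3(BJ)/def2-SVP in the gas phase that comes to -34.9 kcal/mol. The fourth level returns a reaction energy in electronic energy between the separate, relaxed molecules of the two sides at ωB97X-D/def2-SVP//B3LYP-D3(BJ)/def2-SVP in the gas phase that comes to -44.6 kcal/mol.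

Now the shifts of the barrier against the geometry's own level. In electronic energy in the gas phase, the change from B3LYP-D3(BJ)/def2-SVP to B3LYP-D3(BJ)/6-31G(d)//B3LYP-D3(BJ)/def2-SVP lowers the barrier, counted from the separated molecules, by 1.1 kcal/mol. In electronic energy in the gas phase, the change from B3LYP-D3(BJ)/def2-SVP to B3LYP-D3(BJ)/def2-TZVP//B3LYP-D3(BJ)/def2-SVP raises the barrier, counted from the separated molecules, by 3.7 kcal/mol. In electronic energy in the gas phase, the change from B3LYP-D3(BJ)/def2-SVP to ωB97X-D/def2-SVP//B3LYP-D3(BJ)/def2-SVP raises the barrier, counted from the separated molecules, by 3.9 kcal/mol. Outside that comparison, ωB97M-V/def2-TZVP, which benchmarks usually find more accurate, gives this step a reaction energy of -45.2 kcal/mol on the same geometries. ωB97M-V/def2-TZVP also gives this step a barrier of 9.9 kcal/mol, though it may overshoot there.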